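How does the step `C[N-:7][N+:8]([C:6](=O)O)=[CH2:2]>>C[N:7]([C:6](=O)O)[N:8]=[CH2:2]` run, and how far does its barrier depend on the kind of calculation behind it?

Start with the bonds that have to be made and broken: N7-C6 forms and C6-N8 breaks. A class means here the same pattern of bonds that form, break or change their order, between the same elements; its members are steps of two public data sets, computed anew.

Now take the reactant atom by atom. It is one open-chain molecule, neutral overall, and it carries two formal charges on neighbouring atoms: plus on N8, minus on N7. N8 holds three neighbours: the methylene end C2 through a double bond, the carboxyl carbon C6 through a single bond, and N7. N7 has two bonds as drawn, one to N8 and one to its methyl group. C6 carries a doubly bonded oxygen and a hydroxy group, and these two oxygens stay on C6 on both sides of the arrow. C2 carries two hydrogens.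

So the step hands the whole carboxyl group from one nitrogen to its neighbour. The bond between the two nitrogens is there on both sides, and the methyl group stays on N7. C2-N8 is drawn as a double bond in both structures. Neither side has a ring, and no hydrogen changes its atom.

What is new in the product is the bond N7-C6: N7 now bears the methyl group and the carboxyl group beside N8, and N8 bears N7 and the doubly bonded C2. Both nitrogens are neutral as drawn.

On geometries from B3LYP-D3(BJ)/def2-SVP throughout: electronic energies in the gas phase, with barriers from the minimum at the reactant end of the path. +0.5 kcal/mol: by so much this step's barrier moves from M06-2X/def2-TZVP, 24.6 kcal/mol, to ωB97M-V/def2-TZVP, 25.1 kcal/mol. Eight of ten of the 59 steps of its class computed alike show a move between -1.8 kcal/mol and +0.6 kcal/mol, with a median of -0.1 kcal/mol: this step lies inside that span. The class's median move, -0.1 kcal/mol, is small: what counts on a next step of this class computed alike is the allowance: the barrier at M06-2X/def2-TZVP with the median added came within 1.7 kcal/mol of the barrier at ωB97M-V/def2-TZVP in eight of ten or more of these steps. For this step the sum is 24.5 kcal/mol and the barrier at ωB97M-V/def2-TZVP 25.1 kcal/mol: 0.6 kcal/mol apart, within the allowance; with nothing added the two barriers lie 0.5 kcal/mol apart; this step is one of the 59 steps counted.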